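`CC(=O)[C:7](C)=[N+:3]=[N-:1].COC(=O)C[C:9]#[CH:8]>>COC(=O)C[C:9]1=[CH:8][C@:7](C)(C(C)=O)[N:3]=[N:1]1`

`CC(=O)[C:7](C)=[N+:3]=[N-:1].FC(F)[C:9]#[CH:8]>>CC(=O)[C@:7]1(C)[N:3]=[N:1][C:9](C(F)F)=[CH:8]1`

Read from left to right, both reactions drawn here are of one class: each is a 1,3-dipolar cycloaddition of a diazo compound to an alkyne.

The single change between the two structures is the group on C9: the (methoxycarbonyl)methyl member carries there a methylene linked to a methyl ester, the difluoromethyl member a carbon bearing two fluorine atoms and one hydrogen. C9 is itself a reacting atom, one that acquires a new bond, and the changed group stands directly on it. The diazo compound is the same in both members: a diazo ketone whose C7 carries a methyl group and an acetyl group and is doubly bonded to N3, which has a formal positive charge, with N1, formally negative, at the end of the chain. The other molecule is in each case a terminal alkyne, with hydrogen on C8 and the varied group on C9. In both reactions two bonds form, C7-C8 and N1-C9, and none is drawn as breaking; C7-N3 drops to a single bond, and C8-C9 passes from a triple to a double bond. Each product is a ring of five atoms, running C7, N3, N1, C9, C8, with a nitrogen-nitrogen double bond. In it C7 is a ring carbon bearing the methyl and acetyl groups.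

The geometries come from B3LYP-D3(BJ)/def2-SVP for both levels; either member's barrier starts from the separated molecules; electronic energy and the gas phase apply to every barrier here; a gap is called only where it is larger than 1.0 kcal/mol. At B3LYP/def2-SVP one finds a barrier of 18.4 kcal/mol for the (methoxycarbonyl)methyl member and of 17.3 kcal/mol for the difluoromethyl member, a gap of 1.1 kcal/mol with the difluoromethyl member as the lower. At B3LYP-D3(BJ)/def2-SVP the barrier is 9.8 kcal/mol for the (methoxycarbonyl)methyl member and 10.1 kcal/mol for the difluoromethyl member; at 0.3 kcal/mol apart the two are too close to call. Set against B3LYP/def2-SVP, B3LYP-D3(BJ)/def2-SVP moves the (methoxycarbonyl)methyl member's barrier by -8.6 kcal/mol and the difluoromethyl member's by -7.2 kcal/mol; the gap between the two, counted as the difluoromethyl member's barrier less the (methoxycarbonyl)methyl member's, changes from -1.1 kcal/mol to +0.3 kcal/mol, by 1.4 kcal/mol. Over 407 counted pairs, made of 380 reactions of this class, a gap moves by 0.7 kcal/mol in the median where a barrier moves by 7.0 kcal/mol (sizes alone), and by 1.7 kcal/mol or less in eight pairs of ten; counted over the 283 pairs whose gap is called at B3LYP/def2-SVP: the same order at B3LYP-D3(BJ)/def2-SVP in 221, the other order in 13, too close to call in 49; the count takes in this pair too. As for a further pair of this class, the estimate of the gap at B3LYP-D3(BJ)/def2-SVP is the gap at B3LYP/def2-SVP, to within 1.7 kcal/mol in eight cases of ten; a barrier by itself moves by 7.0 kcal/mol in the median, at least twice as far as a gap (0.7 kcal/mol); the 1.7 kcal/mol comes from the spread of the gaps' moves and says nothing of the error of either level. For this pair the gap's move is 1.4 kcal/mol: within the 1.7 kcal/mol that covers eight cases of ten; the difluoromethyl member has the lower barrier at B3LYP/def2-SVP; at B3LYP-D3(BJ)/def2-SVP the two are too close to call.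

How often such an estimate holds was counted on some computed cases of the class; for further cases it may hold less often.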